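`[Au+:3]<-1(<-[C:2](c2cccc(-c3cc4c(ncc(-c5nc(on5)CC)c4)cc3)c2[NH2:5])#[C:1]1C)<-[P:4](c1ccccc1)(c1ccccc1)c1ccccc1`

Next to the gold sit P4 and the alkyne carbons C2 and C1, both carbons held side-on by Au3. C1 carries a methyl group and C2 carries a benzene ring. On that ring, the carbon beside the one bonded to C2 holds the amine N5, and the next carbon along holds a quinoline, which in turn bears an ethyl oxadiazole. Have a look at the step from start to end:

`[Au+:3]<-1(<-[C:2](c2cccc(-c3cc4c(ncc(-c5nc(on5)CC)c4)cc3)c2[NH2:5])#[C:1]1C)<-[P:4](c1ccccc1)(c1ccccc1)c1ccccc1>>[Au:3]([C:2]1=[C:1](C)[NH2+:5]c2c1cccc2-c1ccc2c(c1)cc(cn2)-c1nc(on1)CC)<-[P:4](c1ccccc1)(c1ccccc1)c1ccccc1`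

At the start Au3 carries triphenylphosphine. The step is the closure of a five-membered ring by a neighbouring heteroatom on a gold-bound alkyne. The new ring holds N5, C1, C2 and the benzene carbons between them, and it is fused to the benzene ring. Both geometries and energies rest on OrbMol v2, a neural network potential. By the drawing, C1-N5 forms while Au3-C1 breaks. In the end structure N5 is an ammonium nitrogen, C2 and C1 share a double bond, and Au3 sits on C2 with P4 still on the gold. The methyl group, the quinoline and the oxadiazole keep their bonds throughout.

The drawing leaves several things open. How far apart are C1 and N5 at the top of the pass? Does the gold let go of C1 early or late? Does the gold tighten its hold on C2, and does the alkyne stretch before the ring is complete? How far does the angle at C2 open, and does the line through P4 and the gold stay straight? What does the climb cost, and where does the product lie against the start?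

Take the bonds in the ring closure first. C1-N5 is 2.30 Å at the saddle point and 1.51 Å in the second minimum. Au3-C1 is 2.30 Å in the first minimum, 2.71 Å at the saddle and 3.05 Å in the second minimum. Now look around C2. In the first minimum Au3-C2 is 2.29 Å, at the saddle point 2.11 Å, in the second minimum 2.07 Å. In the first minimum C2-C1 is 1.23 Å, at the saddle point 1.26 Å, in the second minimum 1.34 Å. Then come the angles. The angle Au3-C2-C1 is 75° in the first minimum, 104° at the transition state and 126° in the second minimum. The angle P4-Au3-C2 goes from 178° in the transition structure to 180° in the second minimum.

Now for the energies. OrbMol v2 approximates ωB97M-V/def2-TZVPD, and a small network trained at that level on like steps corrected its electronic energies. The complex carries one positive charge in all, and no counterion was included. Gas-phase electronic energy is meant, counted from the starting minimum. The ring closure carries a barrier that comes to 19.0 kcal/mol. A single initial conformer lies behind the barrier. The step ends 4.3 kcal/mol below its start. The second minimum faces an activation barrier of 23.3 kcal/mol for the way back. The electronic energies hold no zero-point energy.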